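`COC[C@H:6]([O:2][CH:1]=[CH2:9])[CH:5]=[CH2:8]`

Bonds to make and break: C9-C8 forms, O2-C6 breaks. Around them four bond orders change: C1-O2 rises to a double bond, C6-C5 rises to a double bond, C9-C1 drops to a single bond, C5-C8 drops to a single bond. The whole reaction as drawn: `COC[C@H:6]([O:2][CH:1]=[CH2:9])[CH:5]=[CH2:8]>>COC/[CH:6]=[CH:5]/[CH2:8][CH2:9][CH:1]=[O:2]`.

The reactant, `[CH2:9]=[CH:1][O:2][C@H:6]([CH:5]=[CH2:8])COC`, is an open-chain ether, and O2 links its two halves. On one side of O2 is C1, which carries one hydrogen and is double-bonded to the terminal methylene C9, so that side is a vinyl group. On the other side is C6, a stereocentre bearing O2, a hydrogen, C5 and a methoxymethyl group. C5 carries one hydrogen and is double-bonded to the terminal methylene C8, which makes a second vinyl group. Reading along the chain gives C9, C1, O2, C6, C5, C8, and these six atoms are the ring of the transition state, a chair. Both ends of that chain are bare methylene carbons. The one group other than hydrogen on the reacting carbons is the methoxymethyl group on C6.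

The product, `COC/[CH:6]=[CH:5]/[CH2:8][CH2:9][CH:1]=[O:2]`, is an open-chain aldehyde with one carbon-carbon double bond. C1 is the aldehyde carbon, with O2 as its carbonyl oxygen and its one hydrogen still in place. C9 and C8 are two adjacent methylene groups, linking C1 to C5. C5 and C6 are the alkene carbons, with one hydrogen each. The methoxymethyl group stays on C6, so it ends up on the alkene, at the end of the chain opposite the aldehyde. C6 is no longer a stereocentre. The double bond is drawn trans, with the methoxymethyl group and C8 on opposite sides.

This reaction's class has a card, which rests on 43 reactions of our own computing; each is, as drawn, a Claisen-type [3,3]-sigmatropic rearrangement of an allyl vinyl or allyl aryl ether, sulfide or amine, and has a path that joins its two ends; all of them are computed here along the path that passes through a chair-shaped saddle point and forms the new stereogenic double bond in the (E) form, and start from a 4-substituted allyl vinyl ether. A barrier counts from the minimum at the reactant end of the path; all energies are electronic, at ωB97M-V/def2-TZVP//B3LYP-D3(BJ)/def2-SVP in the gas phase. Eight of ten barriers of the card lie between 27.7 kcal/mol and 30.9 kcal/mol; the median is 29.3 kcal/mol. The card's test on itself: each member is left out in turn and given the median of the others; the mean absolute error is 1.2 kcal/mol, and 86% of the estimates lie within two kcal/mol. This reaction's own estimate, made without it, is 29.3 kcal/mol. The calculation gives a barrier of 30.8 kcal/mol. Among the card's barriers this one lies at the upper edge of the span that holds eight of ten. The estimate missed by 1.5 kcal/mol, too low; that is about as large as the card's mean error of 1.2 kcal/mol. At the saddle point, for C9-C8 eight of ten of the card's reactions have 2.38 Å to 2.52 Å, the card estimates 2.48 Å, and the calculation gives 2.39 Å; for O2-C6 eight of ten of the card's reactions have 1.92 Å to 1.97 Å, the card estimates 1.95 Å, and the calculation gives 1.95 Å. By how far its bonds have changed, this is a central transition state.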